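`N[C:8](N)=[NH:1].C[C:4](=O)[NH2:7]`

The ring of four reacting atoms at the saddle point, C8, N1, C4 and N7 in that order, belongs to this reaction: `N[C:8](N)=[NH:1].C[C:4](=O)[NH2:7]>>C[C:4](=O)[NH:1][C:8](N)(N)[NH2:7]`. The class of this step gathers steps that start from two molecules, drawn from a public data set and recomputed at one level, in each of which, as here, two carbon-nitrogen bonds form, a carbon-nitrogen bond breaks and a carbon-nitrogen double bond becomes a single bond. In the steps of one class the same bonds change and the same ones share an atom; the members have at most 10 non-hydrogen atoms.

One partner is guanidine. Its central carbon C8 bears two amino groups and a double bond to N1, an imine nitrogen with one hydrogen on it. The other partner is acetamide. Its carbonyl carbon C4 bears a methyl group, a double bond to oxygen and the amide nitrogen N7, which carries two hydrogens. Each partner brings one carbon and one nitrogen to the reacting atoms, and each of these carbons is already bonded to the nitrogen it brings. C4-N7 breaks, and this is the amide bond of acetamide. C8-N7 forms, which joins the amide nitrogen to the guanidine carbon. N1-C4 forms, which joins the imine nitrogen to the carbonyl carbon. C8-N1 drops to a single bond. The product is a substituted amide: C4 bears the methyl group, the oxygen and N1, and N1, with its one hydrogen, links C4 to C8. C8 bears four nitrogens, each by a single bond: N1, N7, now an amino group, and the two amino groups of guanidine.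

The two barriers are taken from the separated molecules; one level serves throughout, B3LYP-D3(BJ)/def2-SVP, for geometries and harmonic frequencies too; free energies are for ideal gases at 1 atm each, 298.15 K; in this class two molecules meet at the saddle point. A free energy of activation holds more than the electronic barrier: the changes in zero-point energy and thermal enthalpy, and the entropy change times minus the temperature. A correction of +16.5 kcal/mol leads from this step's barrier of 37.5 kcal/mol in electronic energy to 54.0 kcal/mol in free energy. +16.4 kcal/mol is the entropy term by itself: where two molecules moved and turned freely, one unit does so at the saddle point, and the rest has become vibration. Over 102 counted steps of the class: a median correction of +13.9 kcal/mol, +12.0 kcal/mol to +15.1 kcal/mol for four in five; this step's correction lies over that range. With only the electronic barrier of a further step in hand: add 13.9 kcal/mol, keep 1.9 kcal/mol as margin; at least four of five counted steps lay inside. 37.5 kcal/mol plus 13.9 kcal/mol makes 51.4 kcal/mol; computed: 54.0 kcal/mol; the gap, 2.6 kcal/mol, lies outside the margin.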